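How does `C=CF` add to `O=c1cccco1`, and how high is the climb?

Let us take it slowly and begin with the drawing, before any energy: `O=c1o[cH:8][cH:5][cH:6][cH:1]1.F[CH:3]=[CH2:4]>>O=C1O[C@@H:8]2[CH:5]=[CH:6][C@H:1]1[C@@H:3](F)[CH2:4]2`. In the six-membered ring on the left, C8 is bonded to the ring oxygen and C1 to the carbonyl carbon, while C5 and C6 stand between those two. On the partner, C3 carries the fluorine and C4 is the methylene end. Two bonds form, C1-C3 and C8-C4. C3-C4 drops to a single bond, and the right-hand side shows a double bond between C5 and C6.

The step drawn here, read from left to right, is a Diels-Alder reaction of a 2-pyrone with an alkene.

Now let us see what could be foreseen from the structures alone. One would expect the ring to pay for giving up its aromatic character. The forecaster thought the fluorine on C3 would be a weak perturbation, and it reasoned that the alkene would be neither strongly activated nor strongly deactivated. The forecaster judged that these two points should fix the height of the barrier. The forecaster reasoned that C4 would bond readily as an unsubstituted terminal carbon with the larger frontier coefficient. It mistakenly thought the ring oxygen would raise the electron density at C8; that carbon is in fact electron-poor, and the oxygen's lone pair enriches C5 and C1 instead. C3 should be less willing to bond with its fluorine. On the forecaster's reasoning, C8-C4 should therefore change before C1-C3. The forecaster expected one transition state and a direct descent, with no intermediate on the way. The forecaster judged that the height of the barrier and the energy released would put the transition state in a central place.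

Now for the path itself: energies are given in electronic energy at B3LYP-D3(BJ)/def2-SVP in the gas phase and a barrier is counted from the complex of the two partners, unless something else is named. For the bonds, the bond orders are of Wiberg's kind, in the IAO basis and the charges are IAO charges.

Keep your eye on C1-C3 and C8-C4. The point at 4% of the stretch of the path in which the bonds change has an electronic energy at B3LYP-D3(BJ)/def2-SVP in the gas phase of 9.9 kcal/mol above the complex of the two partners, with 2.66 Å for C1-C3 (bond order 0.05), 2.55 Å for C8-C4 (0.07).

Where does the transition state lie? 45% of the stretch of the path in which the bonds change lies before the transition state. For its position, the blind forecast that the transition state would be central does not hold: early or late is judged here by the bond orders: on average the two forming bonds have come 39% of their way at the transition state (early under 40%, late over 60%), which makes it early; the place on the way, in per cent of the stretch, is a second measure.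

How high is that transition state? The climb comes out as a barrier of 25.5 kcal/mol at ωB97M-V/def2-TZVP//B3LYP-D3(BJ)/def2-SVP in the gas phase, in electronic energy, above the complex of the two partners. Beside it stands a barrier of 22.8 kcal/mol at B3LYP-D3(BJ)/def2-SVP in the gas phase, in electronic energy, above the complex of the two partners. The blind forecast of 24.0 kcal/mol for the barrier in electronic energy above the complex of the two partners at B3LYP-D3(BJ)/def2-SVP in the gas phase lies 1.2 kcal/mol over the calculated value and counts as a hit.

Do the two new bonds change together or one after the other? C8-C4 has made half of its change by 49% of the stretch of the path in which the bonds change, and C1-C3 has made half of its change by 56% of that stretch. The blind forecast that C8-C4 would change before C1-C3 along the path has the numbers leaning its way: they put C8-C4 ahead, though not by enough on every measure for a firm call.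

The forecast that the path would run in one stage holds: the path runs in one stage.

Turn once more to C1-C3 and C8-C4. The point at 99% of the stretch of the path in which the bonds change has an electronic energy at B3LYP-D3(BJ)/def2-SVP in the gas phase of 14.5 kcal/mol below the complex of the two partners, with 1.73 Å for C1-C3 (bond order 0.87), 1.59 Å for C8-C4 (0.96).

The point at 99% of that stretch is not the path's end: its energy stands 7.2 kcal/mol above the minimum at the product end of the path. The calculation gives a reaction energy of -21.7 kcal/mol at B3LYP-D3(BJ)/def2-SVP in the gas phase, in electronic energy, between the minima at the two ends of the path.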